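`C(N(C[CH:1]=[CH2:9])c1[c:6]c(nn1C(C)(C)C)C(C)(C)C)(Nc1cc(cc(c1)C(F)(F)F)C(F)(F)F)=O`

How close do C1 and C6 come at the transition state, and how much does reaching it cost? I write the step down: `C(N(C[CH:1]=[CH2:9])c1[c:6]c(nn1C(C)(C)C)C(C)(C)C)(Nc1cc(cc(c1)C(F)(F)F)C(F)(F)F)=O>>N(c1cc(C(F)(F)F)cc(C(F)(F)F)c1)C(=O)N1c2[c:6]([C@@H:1](C1)[CH2:9])c(C(C)(C)C)nn2C(C)(C)C`. The change drawn is an attack of an aryl radical on an allyl group that makes a five-membered ring.

I begin with the drawn structures. C6 is the radical carbon, a ring atom of the pyrazole. On one side it has the ring carbon bearing a tert-butyl group. On the other side it has the ring carbon bearing the urea nitrogen. That nitrogen carries the allyl group. C1 is the inner alkene carbon of this group, and C9 is its terminal carbon. The other urea nitrogen bears an aryl ring with two trifluoromethyl groups. I note them and move on.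

Now the bonds. C1-C6 forms. C9-C1 becomes a single bond. The product holds a new five-membered ring. Its radical sits on C9, a methylene carbon outside that ring.

How long is the forming bond at the saddle point? And what has happened to C9-C1 there? The transition state has C1-C6 at 2.26 Å at the transition state and a C9-C1 distance of 1.35 Å in the transition state. I set this beside the two minima. The reactant has C9-C1 of length 1.32 Å at the reactant end. The product has C1-C6 at 1.52 Å at the product end of the path and a C9-C1 distance of 1.49 Å at the product end of the path.

That is the geometry. Now the energy: the measure is gas-phase electronic energy, from the starting minimum. The energies and coordinates were taken from OrbMol v2, a neural network potential.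

How high is the step? I get a barrier that comes to 8.5 kcal/mol. And where does it finish? The step comes with a reaction energy of -27.1 kcal/mol between the minima at either end. One starting conformer underlies the barrier. The potential aims to copy ωB97M-V/def2-TZVPD.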